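On the left of `CC/[N:5]=[CH:6]/[CH:8]=[C:3](/C)[O:9][SiH:1](C)C>>CC[N:5](/[CH:6]=[CH:8]\[C:3](C)=[O:9])[SiH:1](C)C`, Si1 bears one hydrogen and two methyl groups and is bound to O9. O9 stands on C3, which also bears a methyl group and is double-bonded to C8. C8 is joined by a single bond to C6, which bears one hydrogen and is double-bonded to N5, and the ethyl group on N5 is that nitrogen's other substituent. As drawn, from left to right, this step is a 1,5-shift of a silyl group from oxygen to nitrogen. N5-Si1 forms and O9-Si1 breaks. C3-O9 rises to a double bond and C8-C3 drops to a single bond, while C6-C8 rises to a double bond and N5-C6 drops to a single bond. O9 is now the oxygen of a ketone at C3, and N5, an amine nitrogen, bears the ethyl group, Si1 and C6. On geometries from B3LYP-D3(BJ)/def2-SVP throughout: electronic energies in the gas phase, with barriers from the reactant at its lowest located minimum. -0.8 kcal/mol: by so much this step's barrier moves from M06-2X/def2-TZVP, 3.3 kcal/mol, to ωB97M-V/def2-TZVP, 2.5 kcal/mol. For that change the class's median is -1.2 kcal/mol over 64 steps computed alike; eight of ten lie between -1.8 kcal/mol and -0.7 kcal/mol; this step lies inside that span. An estimate for a next step of the class computed alike: its barrier at M06-2X/def2-TZVP and the class's median on top, 0.6 kcal/mol either way, for the barrier at ωB97M-V/def2-TZVP; eight of ten or more of the counted steps bear that out. Taken as it is, this step's barrier at M06-2X/def2-TZVP misses the one at ωB97M-V/def2-TZVP by 0.8 kcal/mol; the class's median added gives a sum of 2.1 kcal/mol, 0.4 kcal/mol away: within the allowance. The 64 steps counted include this step.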